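I start with what is drawn. The fluoro member is `C[C:2]1=[C:4](F)[CH2:8][C:9](=O)[O:6][CH2:3]1`. The methoxycarbonyl member is `COC(=O)[C:4]1=[C:2](C)[CH2:3][O:6][C:9](=O)[CH2:8]1`. Each is a lactone with a six-membered ring. I walk round that ring: C2, C4, C8, C9, O6, C3. C2 carries a methyl group. C9 carries the carbonyl oxygen. C8 and C3 are methylene carbons. C2 and C4 share the ring double bond. The one change sits on C4: a fluorine in the fluoro member, an ester group in the methoxycarbonyl member. C4 is a reacting atom, so the group stands directly on an atom whose bonds change.

Now I commit to the bonds. C8-C9 breaks. C3-O6 breaks. C8-C4 rises to a double bond. C2-C3 rises to a double bond. O6-C9 rises to a double bond. C4-C2 drops to a single bond. What leaves is carbon dioxide. What stays is a diene with the group still on C4.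

What does the group on C4 do to the barrier? The forecaster reasoned that the ester group would conjugate with the forming C8-C4 double bond. It reasoned that the carbonyl would spread the electron density of the cyclic array. That should help the methoxycarbonyl member. The forecaster thought that fluorine would gain nothing from the growing diene. It expected fluorine to be neutral or mildly unfavorable. The forecaster concluded that the methoxycarbonyl member would have the lower barrier. It also guessed a figure for the gap between the two.

Before any energy, I fix the convention: barriers are counted from the reactant at its lowest located minimum; unless something else is named they are given in electronic energy, in the gas phase, at ωB97M-V/def2-TZVP//B3LYP-D3(BJ)/def2-SVP. As to the ranking of the two members, the blind forecast that the methoxycarbonyl member would have the lower barrier does not hold: the barrier in electronic energy above the reactant at its lowest located minimum at ωB97M-V/def2-TZVP//B3LYP-D3(BJ)/def2-SVP in the gas phase for the fluoro member, 43.4 kcal/mol, is lower than that for the methoxycarbonyl member, 50.7 kcal/mol. The blind forecast of 2.0 kcal/mol for the gap by which the methoxycarbonyl member would lie below the other, both barriers taken in electronic energy above the reactant at its lowest located minimum at ωB97M-V/def2-TZVP//B3LYP-D3(BJ)/def2-SVP in the gas phase, came out 9.3 kcal/mol too large. Side by side, the barrier in electronic energy above the reactant at its lowest located minimum at ωB97M-V/def2-TZVP//B3LYP-D3(BJ)/def2-SVP in the gas phase of the methoxycarbonyl member lies 7.3 kcal/mol above that of the fluoro member.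

Now I go to the transition states. Bond orders are Wiberg bond orders in the IAO basis, at B3LYP-D3(BJ)/def2-SVP. The group stands on C4. C4 is joined to C8. C8 is the carbon that parts from C9. I ask about C8-C9 and then about C3-O6: how long each is, and how far each has changed. The two members are about the same in the C8-C9 distance, the C3-O6 distance, the share of its change in bond order that C8-C9 has made and the share of its change in bond order that C3-O6 has made, all at the transition state.

Next I take each member on its own. At the transition state of the fluoro member, C3-O6 is further along than C8-C9. C3-O6 is further along than C8-C9 at the transition state of the methoxycarbonyl member. Where on the path does each saddle point lie? The transition state is central in both members.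

Then I look at the products, the diene and carbon dioxide, apart from each other. The reaction energy in electronic energy between the separate, relaxed molecules of the two sides at ωB97M-V/def2-TZVP//B3LYP-D3(BJ)/def2-SVP in the gas phase for the methoxycarbonyl member, 5.5 kcal/mol, is higher than that for the fluoro member, 0.7 kcal/mol.

One last look at the barriers. The barrier in electronic energy above the reactant at its lowest located minimum at B3LYP-D3(BJ)/def2-SVP in the gas phase for the methoxycarbonyl member, 44.8 kcal/mol, is higher than that for the fluoro member, 38.5 kcal/mol.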